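How large is the gap between the barriers that two kinds of calculation give for this step, and what do I allow for on a next step of its kind?

Let us take it patiently, starting with the drawing: `[O:3]=[CH2:9].NC[O:7][C:2](=O)O>>NC[O:7][CH2:9][O:3][C:2](=O)O`. Sorted by what happens to the bonds, this step stands with steps that start from two molecules, from a public data set, recomputed alike, in which likewise two carbon-oxygen bonds form, a carbon-oxygen bond breaks and a carbon-oxygen double bond becomes a single bond. In the steps of one class the same bonds change and the same ones share an atom; the members have at most 10 non-hydrogen atoms.

Look at what sits on the reacting atoms. One partner is formaldehyde: C9 carries two hydrogens and a double bond to O3. The other partner is aminomethyl hydrogen carbonate. Its C2 is a carbonyl carbon that bears a doubly bonded oxygen, a hydroxyl group and O7. O7 is an ester oxygen, and its second neighbour is a methylene carbon carrying the amino group, which places that group one atom away from O7.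

Now the changes in the bonds. C2-O7 breaks and C2-O3 forms, which hands the carbonyl carbon from one oxygen to the other. C9-O7 forms, and C9-O3 drops to a single bond. At the saddle point the reacting atoms C2, O3, C9 and O7 form a ring of four atoms. New in the product is a methylene carbon, C9, bridging O7 and O3, while O3 now bears C2.

On geometries from B3LYP-D3(BJ)/def2-SVP throughout: electronic energies in the gas phase, with barriers from the separated molecules. From B3LYP-D3(BJ)/def2-SVP to ωB97M-V/def2-TZVP this step's barrier goes from 42.5 kcal/mol to 45.6 kcal/mol: by +3.1 kcal/mol. Its class, 102 steps computed alike, has a median of +2.9 kcal/mol for that change, with eight of ten from +1.4 kcal/mol to +4.6 kcal/mol: this step lies inside that span. What carries over to a next step computed alike is the barrier at B3LYP-D3(BJ)/def2-SVP plus the class's median, with an allowance of 1.7 kcal/mol, as an estimate of the barrier at ωB97M-V/def2-TZVP: in the class itself that held for eight of ten or more of the steps. Left as it stands, this step's 42.5 kcal/mol at B3LYP-D3(BJ)/def2-SVP lies 3.1 kcal/mol from its barrier at ωB97M-V/def2-TZVP; with the median added the sum reads 45.4 kcal/mol and misses by 0.2 kcal/mol: within the allowance. This step is one of the 102 steps counted.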